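`c1ccc([C:10]([CH:6]=[C:9]=[O:8])=[O:3])cc1.CO[C:1]#[CH:7]`

What does exchanging one alkoxy group on C1 for another do to the barrier and the transition state of this ring formation?

The single change is methoxy for ethoxy on C1: the partner `C#COC` becomes `C#COCC`, and the other reactant, `O=C=CC(=O)c1ccccc1`, stays as it is. The methoxy reaction is drawn as `c1ccc([C:10]([CH:6]=[C:9]=[O:8])=[O:3])cc1.CO[C:1]#[CH:7]>>CO[c:1]1[o:3][c:10](-c2ccccc2)[cH:6][c:9](=[O:8])[cH:7]1`, and the ethoxy reaction as `c1ccc([C:10]([CH:6]=[C:9]=[O:8])=[O:3])cc1.CCO[C:1]#[CH:7]>>CCO[c:1]1[o:3][c:10](-c2ccccc2)[cH:6][c:9](=[O:8])[cH:7]1`. O3 is the carbonyl oxygen on C10, the carbon that carries the phenyl ring, and C9 is the central carbon of the C6, C9, O8 chain. O3-C1 and C9-C7 are the two bonds that form, and C1, C7, C9, C6, C10 and O3 end up in one ring of the product. The oxygen of the varied group is bonded directly to C1, an atom that gains a bond, and the carbon that differs stands beyond that oxygen, away from the reacting atoms.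

Three questions are open. How high is each barrier? Do the two new bonds differ between the members at the transition state? Where does each reaction end?

Energies here share one convention: barriers are counted from the separated molecules; unless something else is named they are given in electronic energy, in the gas phase, at ωB97M-V/def2-TZVP//B3LYP-D3(BJ)/def2-SVP. For the barrier itself, going from the methoxy member to the ethoxy member lowers the barrier in electronic energy above the separated molecules at ωB97M-V/def2-TZVP//B3LYP-D3(BJ)/def2-SVP in the gas phase by 1.1 kcal/mol, from 9.9 kcal/mol to 8.8 kcal/mol.

Now the transition states, where bond orders are Wiberg bond orders in the IAO basis, at B3LYP-D3(BJ)/def2-SVP. The varied group stands on C1, and O3-C1 forms at that atom. This is the bond to look at now. O3-C1 at the transition state of the methoxy member, 2.65 Å, is shorter than that bond at the transition state of the ethoxy member, 2.70 Å. Then comes the other new bond, at the alkyne carbon that carries hydrogen: C9-C7 at the transition state of the methoxy member, 2.10 Å, is shorter than that bond at the transition state of the ethoxy member, 2.14 Å.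

Which of the two new bonds has come further within each member? C9-C7 is further along than O3-C1 at the transition state of the methoxy member, and C9-C7 is further along than O3-C1 at the transition state of the ethoxy member. And where on the path does the saddle point stand? Here the transition state is early in both members. How evenly do the two bonds develop? The two members are about the same in the mean share of their change in bond order that the two forming bonds have made and the synchronicity, all at the transition state.

Each path ends at its ring product, for the methoxy member `COc1cc(=O)cc(-c2ccccc2)o1` and for the ethoxy member `CCOc1cc(=O)cc(-c2ccccc2)o1`. For these two end points, the reaction energy in electronic energy between the separate, relaxed molecules of the two sides at ωB97M-V/def2-TZVP//B3LYP-D3(BJ)/def2-SVP in the gas phase for the ethoxy member, -68.5 kcal/mol, is higher than that for the methoxy member, -70.8 kcal/mol.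

One pair of barriers remains to be set beside the opening result: the barrier in electronic energy above the separated molecules at B3LYP-D3(BJ)/def2-SVP in the gas phase for the methoxy member, 3.0 kcal/mol, and that for the ethoxy member, 2.1 kcal/mol, are about the same.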